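Which bonds change in this step, and what sits at the atoms that react?

Let us read the groups off the drawing of the step: `C[N+:7](C)(C)[N-:9][C:6](=O)[CH:1]1CC1>>C[N:7](C)C.O=[C:6]=[N:9][CH:1]1CC1`.

The step drawn here, read from left to right, is a Curtius-type rearrangement of an N-acyl aminimide, the carbon group passing from the acyl carbon to nitrogen as the tertiary amine leaves.

Three methyl groups sit on N7, which carries the formal positive charge. N7 is joined to N9, which carries the formal negative charge. N9 is bonded to the acyl carbon C6, and C6 bears the carbonyl oxygen and is bonded to C1. C1 has one hydrogen and belongs to a three-membered carbon ring.

Now take the bonds one at a time. N9-N7 breaks, and this frees N7 as trimethylamine, `CN(C)C`. C1-C6 breaks and C1-N9 forms, which puts the ring carbon C1 on nitrogen. C6-N9 rises to a double bond, and the other product is cyclopropyl isocyanate, `O=[C:6]=[N:9][CH:1]1CC1`, where C6 has only N9 and the oxygen as neighbours. Neither product carries a formal charge.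

The geometries are those optimised in the gas phase, and a solvent model enters by single-point energies on them; the zero of every barrier is the reactant at its lowest located minimum; the barriers told here are electronic energies, all at B3LYP-D3(BJ)/def2-SVP.

This step's barrier stands at 37.0 kcal/mol in the gas phase and at 42.0 kcal/mol in a conductor-like polarizable continuum model of acetonitrile: a change of +5.0 kcal/mol.

Looking at all 33 counted steps of this class, a median shift of +5.1 kcal/mol is found, and a span of +4.3 kcal/mol to +6.0 kcal/mol for eight of ten; this step belongs to those counted and lies within that span.

As for a further step of this class, the estimate of the barrier in the conductor-like model of acetonitrile is the value in the gas phase plus 5.1 kcal/mol; the margin that goes with the estimate is 0.9 kcal/mol (so far does the span reach from its median); what the margin covers is the shift's spread among the counted steps, not a model's error.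

This step's barrier by the rule is 37.0 kcal/mol plus 5.1 kcal/mol, which is 42.1 kcal/mol, and the calculation in the conductor-like model of acetonitrile has 42.0 kcal/mol, so that 0.1 kcal/mol lies between the two, inside the margin; without the 5.1 kcal/mol of the rule the gap is 5.0 kcal/mol.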